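In `C[c:4]1[n:6][n:9][cH:7][n:8][n:10]1` the six-membered ring holds four nitrogen atoms and two carbon atoms, C4 and C7, which stand opposite each other. C4 carries a methyl group and C7 a hydrogen. In `[CH2:3]=[C:2](C)C` the double bond joins C2, which carries two methyl groups, to C3, a methylene end. The reaction, `C[c:4]1[n:6][n:9][cH:7][n:8][n:10]1.C[C:2](C)=[CH2:3]>>C[C@:4]12[N:6]=[N:9][C@H:7]([N:8]=[N:10]1)[CH2:3][C:2]2(C)C`, links the two molecules at exactly these atoms: the methyl-bearing C4 meets C2, and the hydrogen-bearing C7 meets C3. Two bonds form, C4-C2 and C7-C3, and C2-C3 drops to a single bond. In the drawn product, C2 and C3 bridge C4 and C7, and the four nitrogen atoms stand in two pairs: N6-N9 and N10-N8 each rise to a double bond.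

The saddle point of this step and the minima on both sides were optimised at B3LYP-D3(BJ)/def2-SVP in the gas phase. Every other level discussed here is a single point on those geometries. Three questions are open. How high is the barrier at the level of the geometry? What does each of the other levels give on the same structures? And how far does each of those numbers stand from the first?

What follows is electronic energy at B3LYP-D3(BJ)/def2-SVP in the gas phase wherever nothing else is named, with each barrier counted from the separated molecules. For the level of the geometry itself, the calculation finds a 10.6 kcal/mol barrier in electronic energy above the separated molecules at B3LYP-D3(BJ)/def2-SVP in the gas phase. The first single point returns a 21.5 kcal/mol barrier in electronic energy above the separated molecules at B3LYP/def2-SVP//B3LYP-D3(BJ)/def2-SVP in the gas phase. The second yields a 14.7 kcal/mol barrier in electronic energy above the separated molecules at M06-2X/def2-TZVP//B3LYP-D3(BJ)/def2-SVP in the gas phase. Two further single points share one functional and differ in basis set. One of them comes out with a 14.0 kcal/mol barrier in electronic energy above the separated molecules at ωB97X-D/6-311+G(d,p)//B3LYP-D3(BJ)/def2-SVP in the gas phase, and the other with a 16.9 kcal/mol barrier in electronic energy above the separated molecules at ωB97X-D/def2-TZVP//B3LYP-D3(BJ)/def2-SVP in the gas phase.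

Now the reaction energies, taken in the same sequence of levels. The optimised structures of the two sides have a reaction energy in electronic energy between the separate, relaxed molecules of the two sides at B3LYP-D3(BJ)/def2-SVP in the gas phase that comes to -19.8 kcal/mol. The first single point puts down a reaction energy in electronic energy between the separate, relaxed molecules of the two sides at B3LYP/def2-SVP//B3LYP-D3(BJ)/def2-SVP in the gas phase that comes to -9.0 kcal/mol. The second gives a reaction energy in electronic energy between the separate, relaxed molecules of the two sides at M06-2X/def2-TZVP//B3LYP-D3(BJ)/def2-SVP in the gas phase that comes to -21.1 kcal/mol. The pair that shares a functional has a reaction energy in electronic energy between the separate, relaxed molecules of the two sides at ωB97X-D/6-311+G(d,p)//B3LYP-D3(BJ)/def2-SVP in the gas phase that comes to -23.9 kcal/mol and a reaction energy in electronic energy between the separate, relaxed molecules of the two sides at ωB97X-D/def2-TZVP//B3LYP-D3(BJ)/def2-SVP in the gas phase that comes to -20.5 kcal/mol.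

That leaves the third question, which concerns the barrier alone, and the levels again stand in the sequence used above. For the first single point, going from B3LYP-D3(BJ)/def2-SVP to B3LYP/def2-SVP//B3LYP-D3(BJ)/def2-SVP, in electronic energy in the gas phase, raises the barrier, counted from the separated molecules, by 10.9 kcal/mol. For the second, going from B3LYP-D3(BJ)/def2-SVP to M06-2X/def2-TZVP//B3LYP-D3(BJ)/def2-SVP, in electronic energy in the gas phase, raises the barrier, counted from the separated molecules, by 4.1 kcal/mol. Within the pair, going from B3LYP-D3(BJ)/def2-SVP to ωB97X-D/6-311+G(d,p)//B3LYP-D3(BJ)/def2-SVP, in electronic energy in the gas phase, raises the barrier, counted from the separated molecules, by 3.4 kcal/mol. Finally, going from B3LYP-D3(BJ)/def2-SVP to ωB97X-D/def2-TZVP//B3LYP-D3(BJ)/def2-SVP, in electronic energy in the gas phase, raises the barrier, counted from the separated molecules, by 6.3 kcal/mol.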